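`[CH2:2]=[CH2:6].C[C:10](=[O:3])[O:7][OH:9]>>[CH2:2]1[CH2:6][O:9]1.C[C:10]([OH:3])=[O:7]`

`C[Se][CH:6]=[CH2:2].C[C:10](=[O:3])[O:7][OH:9]>>C[Se][C@@H:6]1[CH2:2][O:9]1.C[C:10]([OH:3])=[O:7]`

The two reactions drawn here belong to one class: read from left to right, each is an epoxidation of an alkene by a peracid (the Prilezhaev reaction).

Both reactions share the oxidant, peracetic acid, in which C10 carries the carbonyl oxygen O3 and is joined through O7 to O9, which bears H9. In both, C2-O9 and C6-O9 form, O9-O7 and O9-H9 break, and H9-O3 forms. C2-C6 drops to a single bond, C10-O3 drops to a single bond, and O7-C10 rises to a double bond. The hydrogen member starts from ethene, with a hydrogen on C6. The methylseleno member starts from methyl vinyl selenide: the one changed group is the methylseleno group, which stands in place of that hydrogen, bonded through selenium to C6, an atom that gains a bond to O9. C2 is a methylene end in both members. The products are acetic acid and an epoxide, a three-membered ring of two carbons and one oxygen: the parent epoxide in the hydrogen member, and in the methylseleno member the same ring bearing the methylseleno group.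

The barriers are told in electronic energy, in the gas phase; either member's barrier starts from the separated molecules; two barriers that lie 1.0 kcal/mol or less apart count as too close to call; no structure is optimised anew for either level: the geometries are those of B3LYP-D3(BJ)/def2-SVP. The hydrogen member's barrier stands at 16.0 kcal/mol and the methylseleno member's at 9.8 kcal/mol at B3LYP-D3(BJ)/def2-SVP, a gap of 6.2 kcal/mol with the methylseleno member as the lower. At B3LYP-D3(BJ)/def2-TZVP, the hydrogen member has a barrier of 16.5 kcal/mol and the methylseleno member one of 11.2 kcal/mol, a gap of 5.3 kcal/mol with the methylseleno member as the lower. The change from B3LYP-D3(BJ)/def2-SVP to B3LYP-D3(BJ)/def2-TZVP moves the hydrogen member's barrier by +0.5 kcal/mol and the methylseleno member's by +1.4 kcal/mol; with its sign, as the methylseleno member's barrier less the hydrogen member's, the gap reads -6.2 kcal/mol and then -5.3 kcal/mol: a move of 0.9 kcal/mol. Among 551 counted pairs that 404 reactions of the class form, a gap moves by 0.5 kcal/mol in the median where a barrier moves by 1.8 kcal/mol (sizes alone), and by 1.0 kcal/mol or less in eight pairs of ten; of the 390 pairs whose gap is called at B3LYP-D3(BJ)/def2-SVP, the order is kept at B3LYP-D3(BJ)/def2-TZVP by 355, turned round by none and too close to call for 35; the count holds this pair too. With a further pair of the class in view, the gap at B3LYP-D3(BJ)/def2-TZVP is estimated as the gap at B3LYP-D3(BJ)/def2-SVP, plus or minus 1.0 kcal/mol in eight cases of ten; a barrier by itself moves by 1.8 kcal/mol in the median, at least twice as far as a gap (0.5 kcal/mol); how true either level is lies outside these numbers. Here the gap moves by 0.9 kcal/mol and so lies within the 1.0 kcal/mol that eight of ten keep; the order of the two holds, with the methylseleno member the lower at B3LYP-D3(BJ)/def2-SVP as at B3LYP-D3(BJ)/def2-TZVP.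

How often such an estimate holds was counted on some computed cases of the class; for further cases it may hold less often.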